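`N#Cc1ccc([N:4]=[N+:1]=[N-:8])cc1.C[C:9]#[C:3]CO`

Five atoms make up the ring in which the bonds change: N4, N1 and N8 on one molecule, C9 and C3 on the other, in `N#Cc1ccc([N:4]=[N+:1]=[N-:8])cc1.C[C:9]#[C:3]CO>>C[c:9]1[n:4](-c2ccc(C#N)cc2)[n:1][n:8][c:3]1CO`. As drawn, from left to right, this step is a 1,3-dipolar cycloaddition of an azide to an alkyne.

Take the left-hand side atom by atom. The three nitrogens stand in a chain: N4 carries the benzene ring, N1 in the middle bears a formal positive charge, and N8 at the open end bears a formal negative charge. A cyano group stands on the benzene ring, opposite N4. In the other molecule C9 and C3 are joined by a triple bond; C9 carries a methyl group and C3 a hydroxymethyl group.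

On the right of the drawing the five atoms are closed into a ring, with the benzene ring on N4, the methyl group on C9 and the hydroxymethyl group on C3. Two bonds form, N4-C9 and N8-C3: each new bond joins an end of the nitrogen chain to an end of the triple bond. Which end goes to which is fixed in the drawing: the nitrogen with the benzene ring meets the carbon with the methyl group, and the terminal nitrogen meets the carbon with the hydroxymethyl group. N1 takes up no new bond to carbon.

Numbers come in from here. For these, the level is B3LYP-D3(BJ)/def2-SVP in the gas phase, the energies are given in electronic energy and a barrier is counted from the complex of the two partners, unless something else is named. Likewise, the bond orders are of Wiberg's kind, in the IAO basis. Where on the path does the transition state lie? The transition state lies at 27% of the stretch of the path in which the bonds change. The path has a single stage.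

N4 and C9, and N8 and C3, are the pairs of atoms to watch on the climb. Once 24% of the stretch of the path in which the bonds change lies behind, the electronic energy at B3LYP-D3(BJ)/def2-SVP in the gas phase has come to 20.6 kcal/mol above the complex of the two partners; N4-C9 measures 2.38 Å (bond order 0.19), N8-C3 measures 2.12 Å (0.29).

How high is the barrier? The calculation finds a 20.8 kcal/mol barrier at B3LYP-D3(BJ)/def2-SVP in the gas phase, in electronic energy, above the complex of the two partners. Beside it stands a 25.0 kcal/mol barrier at ωB97M-V/def2-TZVP//B3LYP-D3(BJ)/def2-SVP in the gas phase, in electronic energy, above the complex of the two partners.

How far have the two forming bonds come at the transition state, in bond order? At the transition state the two forming bonds stand, on average, at 22% of their change in bond order; under 40% counts as early and over 60% as late, so it is early; the per cent of the stretch measures something else, the place on the way.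

The descent brings the same atoms back into view: N4 with C9, and N8 with C3. Once 99% of the stretch of the path in which the bonds change lies behind, the electronic energy at B3LYP-D3(BJ)/def2-SVP in the gas phase has come to 41.3 kcal/mol below the complex of the two partners; N4-C9 measures 1.49 Å (bond order 1.12), N8-C3 measures 1.38 Å (1.26). From the point at 99% of that stretch the energy has 19.6 kcal/mol yet to fall to the minimum at the product end of the path. The calculation gives a reaction energy of -60.9 kcal/mol at B3LYP-D3(BJ)/def2-SVP in the gas phase, in electronic energy, between the minima at the two ends of the path.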